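What can a drawing alone tell? The forecaster had the structures and the bonds that change, and nothing from the calculation: no energy, no length, no charge. The drawing is this: `C/[N+:2]([CH2-:5])=[CH:9]/C.CC(=O)O[CH:1]=[CH2:6]>>CC(=O)O[C@H:1]1[C@@H:9](C)[N:2](C)[CH2:5][CH2:6]1`. The step drawn here, read from left to right, is a 1,3-dipolar cycloaddition of an azomethine ylide to an alkene. Partner A is `[CH2-:5]/[N+:2](C)=[CH:9]\C`, which bears N2, C5 and C9, and partner B is `[CH2:6]=[CH:1]OC(C)=O`, which bears C1 and C6.

Start with what anyone can read off. In partner A, N2 carries a methyl group and is joined to C5 and C9. C5 is a bare methylene end, and C9 carries a methyl group of its own. In partner B, C1 bears the acetoxy group and a double bond joins it to C6. Two bonds form, C9-C1 and C5-C6. The product then holds a ring of five atoms: N2, C5, C6, C1 and C9.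

What has to be known beyond that? Three things: how high the barrier stands, how long the forming bonds are at the transition state, and where that state lies on the path.

The forecaster reasoned that an ylide of this kind should be a reactive partner with a low intrinsic barrier. It reasoned that the oxygen on C1 would make the alkene a somewhat poorer partner for the ylide, and that this should lift the barrier a little. The forecaster expected the two forming bonds to be unequal. It reasoned that C5-C6 should be the more advanced, since it would join the two unsubstituted ends. The forecaster thought C9-C1 would stay longer, with the methyl group on C9 and the acetoxy group on C1 both impeding the approach. The forecaster argued that a strongly exothermic step should have an early transition state, with both forming bonds still long.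

Now the test, one question at a time. How far apart do the carbons of the first pair stand at the saddle point? The optimised structure has a C9-C1 distance of 2.49 Å at the transition state. The forecast of 2.50 Å for C9-C1 proved 0.01 Å too long, which counts as a hit. And the other pair? There the structure has a C5-C6 distance of 2.41 Å. The forecast of 2.20 Å for C5-C6 proved 0.21 Å too short. Set side by side, C5-C6 at the transition state, 2.41 Å, is shorter than C9-C1, 2.49 Å. What must these distances reach in the end? The finished ring has a C9-C1 distance of 1.56 Å at the product end of the path and a C5-C6 distance of 1.55 Å.

A distance says nothing yet about bonding, so what do these contacts carry? The bond orders are of Wiberg's kind, in the IAO basis and the charges are IAO charges, at B3LYP-D3(BJ)/def2-SVP. The saddle point shows a C9-C1 bond order of 0.25 at the transition state and a C5-C6 bond order of 0.30. And the bonds already present among the reacting atoms? Here the calculation has a C9-N2 bond order of 1.31, a C1-C6 bond order of 1.61 and a C5-N2 bond order of 1.30.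

Does anything interrupt the way from the partners to the ring? The path runs in one stage. How far has each new bond come by the saddle point? C9-C1 has made 24% of its change in bond order at the transition state, and C5-C6 has made 27% of its change in bond order. On average the two forming bonds stand at 25% of their change in bond order. The pair shows a synchronicity of 0.93 at the transition state. Does either bond stand further on? C5-C6 and C9-C1 are about equally far along at the transition state. On the position of the saddle point along the path, the blind forecast that the transition state would be early holds: the transition state is early.

Has charge moved between the partners by this point? Partner A has given up 0.16 e of charge at the transition state, and partner B has taken up 0.16 e of charge at the transition state. On the ylide carbons, the path runs from a charge of -0.40 e on C5 at the reactant end of the path to a charge of -0.29 e on C5 at the transition state, and from a charge of -0.18 e on C9 at the reactant end of the path to a charge of -0.12 e on C9 at the transition state. Which frontier orbitals face each other across the smallest gap? The calculation places the HOMO of partner A at -4.1 eV at B3LYP-D3(BJ)/def2-SVP and the LUMO of partner B at -0.5 eV at B3LYP-D3(BJ)/def2-SVP. The gap from the HOMO of partner A to the LUMO of partner B at B3LYP-D3(BJ)/def2-SVP, 3.6 eV, is smaller than the gap from the HOMO of partner B to the LUMO of partner A at B3LYP-D3(BJ)/def2-SVP, 7.2 eV.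

That leaves the energies, and a convention has to come with them: unless something else is named, barriers are counted from the separated molecules and given in electronic energy, in the gas phase, at ωB97M-V/def2-TZVP//B3LYP-D3(BJ)/def2-SVP. What does the whole step yield? Across it the calculation finds a reaction energy that comes to -73.1 kcal/mol in electronic energy between the separate, relaxed molecules of the two sides at ωB97M-V/def2-TZVP//B3LYP-D3(BJ)/def2-SVP in the gas phase. What does it cost to bring the partners into the shapes they have at the saddle point? The electronic distortion energy of partner A at B3LYP-D3(BJ)/def2-SVP in the gas phase, 8.2 kcal/mol, is larger than that of partner B, 5.7 kcal/mol. Against that cost stands an electronic interaction energy of -17.6 kcal/mol between the two distorted partners at the transition state at B3LYP-D3(BJ)/def2-SVP in the gas phase.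

How high, then, is the barrier? Starting at the complex of the two partners, the calculation shows a barrier that comes to 5.9 kcal/mol in electronic energy above the complex of the two partners at ωB97M-V/def2-TZVP//B3LYP-D3(BJ)/def2-SVP in the gas phase. Starting at the separated molecules, it shows a barrier that comes to 0.1 kcal/mol in electronic energy above the separated molecules at ωB97M-V/def2-TZVP//B3LYP-D3(BJ)/def2-SVP in the gas phase. The blind forecast of 11.0 kcal/mol for the barrier in electronic energy above the separated molecules at ωB97M-V/def2-TZVP//B3LYP-D3(BJ)/def2-SVP in the gas phase proved 10.9 kcal/mol too high.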